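Bonds to make and break in `C[CH2:8]C.C=[C-:2]/[NH+:5]=[N:3]\O>>C=[C:2]([NH:5][NH:3]O)[CH:8](C)C`: C8-C2 and N3-H8 form, C8-H8 breaks, N3-N5 drops to a single bond. The class of this step gathers steps that start from two molecules, drawn from a public data set and recomputed at one level, in each of which, as here, a carbon-carbon bond forms, a hydrogen-nitrogen bond forms, a carbon-hydrogen bond breaks and a nitrogen-nitrogen double bond becomes a single bond. In the steps of one class the same bonds change and the same ones share an atom; the members have at most 9 non-hydrogen atoms.

Now the two partners, for my own later use. One is propane, a chain of three carbons. C8 is its central carbon, a methylene flanked by two methyl groups, and H8 is one of the two hydrogens on C8. The other partner is an open chain of five non-hydrogen atoms: a terminal methylene, then C2, N5, N3 and a hydroxyl oxygen. C2 has no hydrogen and bears the formal negative charge; it has a double bond to the terminal methylene and a single bond to N5. N5 bears one hydrogen and the formal positive charge, and it has the double bond to N3. N3 bears the hydroxyl group and no hydrogen. The two formal charges stand on neighbouring atoms, and the molecule as a whole is neutral. In the product, C2 bears an isopropyl group through the new C8-C2 bond and has no formal charge, and neither has N5. C8 bears one hydrogen and two methyl groups. N3 bears the former H8 beside its hydroxyl group.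

Measured from the separated molecules, the two barriers share one level, B3LYP-D3(BJ)/def2-SVP, which also gave geometries and harmonic frequencies; each gas counts as ideal, 1 atm, 298.15 K; in this class two molecules meet at the saddle point. From electronic to Gibbs free energy a barrier adds three changes: zero-point energy, thermal enthalpy, and entropy times minus the temperature. In free energy the barrier of this step reads 42.5 kcal/mol, in electronic energy 33.8 kcal/mol: they differ by the correction, +8.7 kcal/mol. By itself the entropy term is +11.1 kcal/mol: two molecules that moved freely are one unit at the saddle point, and that motion is now vibration. +9.2 kcal/mol is the median correction over 36 of the class's steps, and +8.4 kcal/mol to +10.7 kcal/mol holds four in five of them; the step told here lies inside that range. An estimate for a further step of the class: its electronic barrier and 9.2 kcal/mol on top, give or take 1.5 kcal/mol; at least four counted steps in five bear that out. Here: 43.0 kcal/mol by the sum, 42.5 kcal/mol by the calculation: 0.5 kcal/mol apart, inside the margin.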